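In the reaction `CCO/[CH:3]=[CH:6]/[CH2:9][O:8][CH:5]=[CH2:2]>>CCO[C@H:3]([CH2:2][CH:5]=[O:8])[CH:6]=[CH2:9]` one bond has to be made, C2-C3, and one has to be broken, O8-C9. The atoms that carry these two bonds lie on a single chain of six atoms in the reactant, which reads C2, C5, O8, C9, C6, C3. C2 is the methylene end of a vinyl group, and C5 is the carbon of that group bound to the ether oxygen O8. On the other side of O8 stands C9, a methylene carbon bound to C6, and C6 is joined by a double bond to C3. C3 carries the ethoxy group, and that group stays on C3 in the product as drawn. The new bond thus links the two ends of the chain, while the broken one cuts the chain at the oxygen.

Making one bond and breaking one leaves the drawn double bonds to be rearranged. The reactant holds two of them, C2-C5 and C6-C3, and the product holds two others. C2-C5 drops to a single bond and C6-C3 drops to a single bond. C5-O8 rises to a double bond and C9-C6 rises to a double bond. Read as groups, the product has an aldehyde group at C5, with C2 as the methylene carbon beside it, and a vinyl group made of C6 and C9 on C3. C3 bears four different substituents in the product, namely a hydrogen, the ethoxy group, C2 and C6, so the product has a stereocentre at that carbon.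

Neither the reactant nor the product, as drawn, contains a ring. At the saddle point the reacting atoms form a ring of six atoms, in a boat shape. What does it cost to reach this structure?

Each number in a solvent rests on single points at the gas-phase geometries, in electronic energy at B3LYP-D3(BJ)/def2-SVP, and is set against the gas phase; the barrier is counted from the minimum at the reactant end of the path; up to 0.5 kcal/mol counts as about the same. For this saddle point the calculation gives a barrier of 29.4 kcal/mol in the gas phase. For acetonitrile, the conductor-like model lowers the barrier by 2.5 kcal/mol; SMD lowers it by 2.3 kcal/mol. For toluene, the conductor-like model lowers the barrier by 1.3 kcal/mol; SMD lowers it by 1.5 kcal/mol. Of the two solvents in the conductor-like model, acetonitrile gives the lower barrier, by 1.2 kcal/mol. The charges are IAO charges. The labelled atoms are the six atoms of the chain from C2 through C5, O8, C9 and C6 to C3, and at them C2-C3 forms, O8-C9 breaks, C5-O8 and C9-C6 rise to double bonds, and C2-C5 and C6-C3 drop to single bonds. At the transition state the labelled atoms bear 0.34 e more charge, signs aside, than at the reactant end of the path. Of every 100 steps computed alike whose labelled atoms bear over 0.10 e more charge, signs aside, at the transition state, acetonitrile in the conductor-like model lowers the barrier in 64, leaves it about the same in 20 and raises it in 16: this step is one of the 64 with the lower barrier; in SMD acetonitrile lowers this step's barrier.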